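The forecaster saw only the structures, the bonds that change, the level and the medium; it saw no number of the calculation. Here is the drawing, the one thing to reason from: `CCC[C:5]#[N+:1][S-:3].c1ccc([C:4]#[CH:8])nc1>>CCC[c:5]1[n:1][s:3][c:4](-c2ccccn2)[cH:8]1`.

The step drawn here, read from left to right, is a 1,3-dipolar cycloaddition of a nitrile sulfide to an alkyne.

Partner A is `CCC[C:5]#[N+:1][S-:3]`, which bears N1, S3 and C5, and partner B is `[CH:8]#[C:4]c1ccccn1`, which bears C4 and C8. Read the drawing slowly. Partner A has S3 on N1 and N1 triple-bonded to C5, with a propyl chain on C5. N1 carries the formal plus charge and S3 the formal minus. Partner B has a triple bond from C4 to C8. C4 carries the pyridine ring, attached at the ring carbon next to the ring nitrogen, and C8 carries the one hydrogen. Two bonds form, C5-C8 and S3-C4, and they close a new ring through N1. In the drawn product that ring has five atoms, with the propyl chain and the pyridine ring as its two substituents. The formal charges of partner A are gone on the product side.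

What would someone make of this with no numbers at hand? The forecaster reasoned that both new bonds would form in one transition state and give the ring directly. It reasoned that the step would be strongly exothermic, and it concluded that the transition state should sit on the early side of the path. The forecaster judged partner A to be a soft, high-lying dipole with a small gap to the alkyne. The pyridine ring was thought to conjugate with the triple bond and to lower the acceptor level of the alkyne. The forecaster reasoned that the soft dipole, the activated alkyne and the ring product would keep the barrier down. For the geometry, the forecaster expected the carbon-carbon contact to be more advanced at the saddle point, because it would involve the sharper orbital and the smaller atom. It expected the sulfur-carbon contact to lag, since sulfur would bring a larger atom and a longer equilibrium bond.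

Now the calculation, and first a convention for these notes: unless something else is named, an energy here is an electronic energy at ωB97M-V/def2-TZVP on geometries from B3LYP-D3(BJ)/def2-SVP in the gas phase, and a barrier is counted from the separated molecules.

Start with the separated partners. Partner A has the HOMO of partner A at -5.7 eV at B3LYP-D3(BJ)/def2-SVP and the LUMO of partner A at -0.2 eV at B3LYP-D3(BJ)/def2-SVP. Partner B has the HOMO of partner B at -6.9 eV at B3LYP-D3(BJ)/def2-SVP and the LUMO of partner B at -1.5 eV at B3LYP-D3(BJ)/def2-SVP. The gap from the HOMO of partner A to the LUMO of partner B at B3LYP-D3(BJ)/def2-SVP, 4.2 eV, is smaller than the gap from the HOMO of partner B to the LUMO of partner A at B3LYP-D3(BJ)/def2-SVP, 6.6 eV.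

How much does reaching the saddle point cost each partner, and what comes back from their contact? The 9.6 kcal/mol of electronic energy to distort partner A, the 6.9 kcal/mol of electronic energy to distort partner B and the electronic interaction energy of -11.2 kcal/mol between them add up to the barrier of 5.3 kcal/mol in electronic energy above the separated molecules at B3LYP-D3(BJ)/def2-SVP in the gas phase. The electronic distortion energy of partner B at B3LYP-D3(BJ)/def2-SVP in the gas phase, 6.9 kcal/mol, is smaller than that of partner A, 9.6 kcal/mol.

In the calculation the climb itself comes out as a 10.1 kcal/mol barrier in electronic energy above the separated molecules at ωB97M-V/def2-TZVP//B3LYP-D3(BJ)/def2-SVP in the gas phase. The blind forecast of 10.0 kcal/mol for the barrier in electronic energy above the separated molecules at ωB97M-V/def2-TZVP//B3LYP-D3(BJ)/def2-SVP in the gas phase came out 0.1 kcal/mol too low, which counts as a hit. Over the whole step there is a -88.1 kcal/mol reaction energy in electronic energy between the separate, relaxed molecules of the two sides at ωB97M-V/def2-TZVP//B3LYP-D3(BJ)/def2-SVP in the gas phase.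

Now the geometry of the saddle point. The optimised structure has a C5-C8 distance of 2.48 Å at the transition state. The forecast of 2.20 Å for C5-C8 came out 0.28 Å too short. The sulfur end shows an S3-C4 distance of 2.67 Å. The forecast of 2.50 Å for S3-C4 came out 0.17 Å too short. For scale, the finished ring has a C5-C8 distance of 1.43 Å at the product end of the path and an S3-C4 distance of 1.74 Å.

Next, how far have the bonds come? The charges are IAO charges and the bond orders are of Wiberg's kind, in the IAO basis, at B3LYP-D3(BJ)/def2-SVP. The forming bonds show a C5-C8 bond order of 0.17 at the transition state and an S3-C4 bond order of 0.19. The drawn triple bonds show a C5-N1 bond order of 2.25 and a C8-C4 bond order of 2.61. C5-C8 stands at 13% of its change in bond order, and S3-C4 stands at 16% of its change in bond order. S3-C4 and C5-C8 are about equally far along at the transition state. The calculation also assigns a synchronicity of 0.89 at the transition state. On the charge side, partner A has given up 0.09 e of charge at the transition state, and partner B has taken up 0.09 e of charge at the transition state. The path has a single stage. Back to the forming bonds: the two forming bonds have made 15% of their change in bond order on average at the transition state. The blind forecast that the transition state would be early holds: the saddle point is early.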